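`COC(OC)[C:1](=[O:5])[C:2]1=[C:6]([CH3:8])CCC1`

Start with two bonds, H8-O5 and H8-C8, in this reaction: `COC(OC)[C:1](=[O:5])[C:2]1=[C:6]([CH3:8])CCC1>>COC(OC)/[C:1]([OH:5])=[C:2]1\CCC[C:6]1=[CH2:8]`. As drawn, from left to right, this step is a [1,5] sigmatropic shift of hydrogen from a methyl group, cis to the carbonyl group, to the oxygen of an enone or enal, giving a dienol. What is the reactant, `COC(OC)[C:1](=[O:5])[C:2]1=[C:6]([CH3:8])CCC1`? It is a five-membered carbon ring with a double bond, C6-C2, inside it. C2 carries the carbonyl carbon C1, C6 carries the methyl carbon C8, and H8 is one of the three hydrogens on C8. What else does C1 bear, beyond O5 and C2? It bears a carbon with two methoxy groups and one hydrogen. Which bonds does the hydrogen change? H8-C8 breaks and H8-O5 forms. What is new in the product, `[CH2:8]=[C:6]1CCC/[C:2]1=[C:1](/[OH:5])C(OC)OC`? C1 now bears a hydroxyl group, as C1-O5 drops to a single bond. C2-C1 rises to a double bond outside the ring, C6-C2 drops to a single bond, and C8-C6 rises to a double bond, which leaves a methylene group on C6. The geometries come from B3LYP-D3(BJ)/def2-SVP; the barriers, electronic energies in the gas phase, count from the reactant at its lowest located minimum. +2.6 kcal/mol: by so much this step's barrier moves from B3LYP-D3(BJ)/def2-SVP, 30.2 kcal/mol, to ωB97M-V/def2-TZVP, 32.8 kcal/mol. The moves of 225 steps computed alike in its class have the median +2.9 kcal/mol; eight of ten moves range from +2.1 kcal/mol to +3.7 kcal/mol: this step lies inside that span. For a next step of this class computed alike, add the class's median to its barrier at B3LYP-D3(BJ)/def2-SVP and allow 0.8 kcal/mol either way for the barrier at ωB97M-V/def2-TZVP: for eight of ten or more of the counted steps the allowance was enough. With nothing added this step's barriers at B3LYP-D3(BJ)/def2-SVP and at ωB97M-V/def2-TZVP lie 2.6 kcal/mol apart; counting the median in, the sum is 33.1 kcal/mol, the distance 0.3 kcal/mol: within the allowance. This step is itself among the 225 steps counted.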